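`C=C[N:8]=[N+:4]=[N-:6].COC[C:1](C)=[CH2:7]>>C=C[N:8]1[N:4]=[N:6][C@@:1](C)(COC)[CH2:7]1`

`C=C[N:8]=[N+:4]=[N-:6].CO[C:1](C)=[CH2:7]>>C=C[N:8]1[N:4]=[N:6][C@@:1](C)(OC)[CH2:7]1`

The pair shown is made of two reactions of a single class: each time, from left to right as drawn, a 1,3-dipolar cycloaddition of an azide to an alkene.

One change separates the two drawings: the group on C1 of the alkene is methoxymethyl in the methoxymethyl member and methoxy in the methoxy member. Left-hand side, each member: two molecules. One is the azide, a chain N8, N4, N6 with a vinyl group on N8, a formal plus charge on N4 and a formal minus charge on N6. The other is the alkene, with C7 as its terminal methylene and C1 as its inner carbon, bearing a methyl group and the varied group. Right-hand side, each member: one molecule, a five-membered ring of N8, N4, N6, C1 and C7, with no formal charges. Two bonds are new there, N8-C7 and N6-C1, the same pair in both members. C7-C1 drops to a single bond, and N8-N4 drops to a single bond. C1 carries the varied group on both sides of the arrow, so the group sits on an atom whose bonds change. In the methoxy member, the oxygen is bonded straight to C1. In the methoxymethyl member, a methylene carbon is bonded to C1 and the oxygen sits on that carbon.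

A reaction energy is, for both members, the difference between the separate, relaxed molecules of the two sides, left-hand side subtracted from right-hand side; reactants and products keep their gas-phase structures, and the solvent model is applied to these in a single-point calculation; reaction energies are ranked with their signs, the more negative being the lower, and not ranked at 1.0 kcal/mol or less apart; what is compared throughout is the electronic reaction energy at B3LYP-D3(BJ)/def2-SVP.

The methoxymethyl member's reaction energy in the gas phase amounts to -32.7 kcal/mol, the methoxy member's to -27.7 kcal/mol, so that the methoxymethyl member lies 5.0 kcal/mol lower.

Taken in a conductor-like polarizable continuum model of acetonitrile, the reaction energy is -34.0 kcal/mol in the methoxymethyl member's case and -29.6 kcal/mol in the methoxy member's; the difference comes to 4.4 kcal/mol, and the lower value belongs to the methoxymethyl member.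

Run the methoxy member's reaction forwards and the methoxymethyl member's backwards, on paper: the energy of that exchange is the methoxy member's reaction energy less the methoxymethyl member's.

From the gas phase to the conductor-like model of acetonitrile, -1.3 kcal/mol is the shift of the methoxymethyl member's reaction energy and -1.9 kcal/mol that of the methoxy member's; the difference reads +5.0 kcal/mol in the gas phase and +4.4 kcal/mol in the conductor-like model of acetonitrile and so changes by 0.6 kcal/mol.

The count for this class covers 837 pairs built from 758 reactions: a pair's difference changes by a median of 0.5 kcal/mol, against 1.0 kcal/mol for a reaction energy alone, both as sizes; in eight pairs out of ten the change is 1.3 kcal/mol or less; a lower member is named in the gas phase in 574 pairs; in the conductor-like model of acetonitrile that member stays lower in 505, gives way in 8, and the call is too close in 61; this pair was itself counted for the class.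

Looking ahead to the next pair of this class, no correction is applied: the difference in the gas phase is taken over in the conductor-like model of acetonitrile, and eight times out of ten that misses by 1.3 kcal/mol or less; in 505 of the 574 ranked pairs the lower member stays the same; for a single reaction energy the median shift is 1.0 kcal/mol: at least twice a difference's 0.5 kcal/mol; what is measured is the change of medium, not the error of the continuum model.

In this pair the difference changes by 0.6 kcal/mol, within the rule's 1.3 kcal/mol; and the methoxymethyl member keeps the lower reaction energy from the gas phase to the conductor-like model of acetonitrile.

How often such an estimate holds was counted on some computed cases of the class; for further cases it may hold less often.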